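In `N#C[C@H]1C[CH2:8][O:6]1>>[H][H].N#C[C@H]1C[C-:8]=[O+:6]1`, the reacting carbon C8 is a methylene group: it bears H8a and H8b and is bonded to the ring oxygen O6 and to a second ring methylene carbon. A hydrogen-hydrogen bond forms, two carbon-hydrogen bonds break and a carbon-oxygen single bond becomes a double bond: this step and the other members of its class, steps that start from one molecule, taken from two public data sets and computed anew, share this pattern of bonds. In the steps of one class the same bonds change and the same ones share an atom; the members have at most 8 non-hydrogen atoms. The reactant is an oxetane, a saturated four-membered ring of three carbons and one oxygen, with a cyano group as its substituent. That cyano group sits on the ring methine carbon, a stereocentre as drawn, which is the other neighbour of O6 and stands two bonds from C8. O6 carries two ring bonds, no hydrogen and no formal charge. H8a and H8b start on the same carbon, C8, and end bonded to each other. In this step C8-H8a breaks, C8-H8b breaks, H8a-H8b forms and C8-O6 rises to a double bond. At the saddle point, C8, H8a and H8b form a three-membered ring, and O6 lies outside it. The products are molecular hydrogen and a ring whose C8 has lost both hydrogens and carries a formal negative charge, with a formal positive charge on the double-bonded O6. Measured from the minimum at the reactant end of the path, the two barriers share one level, B3LYP-D3(BJ)/def2-SVP, which also gave geometries and harmonic frequencies; the gas counts as ideal, 1 atm, 298.15 K; in this class one molecule passes through the saddle point. A Gibbs free energy of activation adds to the electronic barrier the changes in zero-point energy, thermal enthalpy and, times minus the temperature, entropy. For this step the calculation gives 90.3 kcal/mol in electronic energy and 84.0 kcal/mol in free energy: its correction is -6.3 kcal/mol. -6.5 kcal/mol is the median correction over 64 of the class's steps, and -7.2 kcal/mol to -6.1 kcal/mol holds four in five of them; the step told here lies inside that range. With only the electronic barrier of a further step in hand: take off 6.5 kcal/mol, keep 0.7 kcal/mol as margin; at least four of five counted steps lay inside. Checked on this step itself: 83.8 kcal/mol from the rule, 84.0 kcal/mol from the calculation, a distance of 0.2 kcal/mol, inside the margin.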